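Two neighbouring carbons, each with two methyl groups, stand at the centre of the reactant in `C[C:8](C)([OH:9])[C:1](C)(C)[C:4](N)=O>>C[C:8](C)=[C:1](C)C.N[C:4](=O)[OH:9]`: C8 also bears the hydroxyl group with its oxygen O9, and C1 also bears the carbon C4 of a primary amide. The step starts from the single molecule `C[C:8](C)([OH:9])[C:1](C)(C)[C:4](N)=O` and ends in two, `C[C:8](C)=[C:1](C)C` and `N[C:4](=O)[OH:9]`. This step is classed by the bonds that change in it: a carbon-oxygen bond forms, a carbon-carbon bond breaks, a carbon-oxygen bond breaks and a carbon-carbon single bond becomes a double bond; the other members are steps that start from one molecule, taken from two public data sets and computed anew, that share this pattern. For the class it counts which bonds change and which of them share an atom, nothing else in the molecule; no member has more than 10 non-hydrogen atoms. C4 is a carbonyl carbon, and beside C1 it carries a doubly bonded oxygen and an amino group. Neither C1 nor C8 bears a hydrogen atom, and each has four bonds to other heavy atoms. O9 and C4 share no bond in the reactant; they are linked through C8 and C1 by a chain of three bonds. In this step C4-O9 forms, C1-C4 breaks, C8-O9 breaks, and C8-C1 rises to a double bond. At the saddle point the reacting atoms C8, O9, C4 and C1 form a ring of four atoms. The hydrocarbon product has C8 and C1 joined by the new double bond, each of them bearing two methyl groups and nothing else. The second product is carbamic acid, in which C4 bears O9 as a hydroxyl group beside the amino group and the doubly bonded oxygen. Barriers from the minimum at the reactant end of the path, in electronic energy, in the gas phase, on geometries optimised at B3LYP-D3(BJ)/def2-SVP. This step's barrier is 69.7 kcal/mol at M06-2X/def2-TZVP and 66.8 kcal/mol at ωB97M-V/def2-TZVP: it moves by -2.9 kcal/mol. Of its class 343 steps are computed alike: for them that move has a median of -2.2 kcal/mol, and eight of ten lie between -3.1 kcal/mol and -0.5 kcal/mol: this step lies inside that span. For a next step of this class computed alike, add the class's median to its barrier at M06-2X/def2-TZVP and allow 1.7 kcal/mol either way for the barrier at ωB97M-V/def2-TZVP: in the class itself that held for eight of ten or more of the steps. If nothing is added, this step's barrier at M06-2X/def2-TZVP is 2.9 kcal/mol off the one at ωB97M-V/def2-TZVP; adding the median gives 67.5 kcal/mol and leaves 0.7 kcal/mol: within the allowance. This step is one of the 343 steps counted.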